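I start with what the forecaster could see. It saw the two structures, the bonds that change, the level and the medium. The calculation's numbers stayed hidden from it.

The step as drawn is `C/[CH:4]=[CH:9]/[CH:6]=[CH2:5].Fc1ccc(C[CH:2]=[O:8])cc1>>C[C@H:4]1[CH:9]=[CH:6][CH2:5][C@H:2](Cc2ccc(F)cc2)[O:8]1`. The step drawn here, read from left to right, is a hetero-Diels-Alder reaction of a diene with a heterodienophile. Partner A is `[CH2:5]=[CH:6]/[CH:9]=[CH:4]/C`, which bears C4, C5, C6 and C9, and partner B is `[O:8]=[CH:2]Cc1ccc(F)cc1`, which bears C2 and O8.

I read the drawing. C4 carries the methyl group. C5 is the methylene end of the diene. C2 is the aldehyde carbon, and it carries the fluorobenzyl group. C5-C2 forms. C4-O8 forms. That closes a ring of six atoms: O8, C4, C9, C6, C5 and C2. C2-O8 drops to a single bond. C5-C6 and C9-C4 drop to single bonds. C6-C9 rises to a double bond.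

The forecaster reasoned that the aldehyde would be a plain one, with its carbonyl neither activated nor conjugated. It reasoned that this carbonyl would be a sluggish partner. The forecaster inferred a barrier figure from that. The forecaster reasoned that C2 would be the electrophilic centre and that C5 would be the nucleophilic end. It expected the C5-C2 contact to be the tighter one at the transition state. It expected the C4-O8 contact to stay clearly looser. The forecaster assumed that the methyl group on C4 would stretch that contact further. The forecaster concluded that the transition state would be central.

I turn to the calculation. I want the height of the climb. Unless something else is named, barriers are counted from the separated molecules and given in electronic energy, in the gas phase, at B3LYP-D3(BJ)/def2-TZVP//B3LYP-D3(BJ)/def2-SVP. One set of structures, the saddle point and the minima on both sides as optimised at B3LYP-D3(BJ)/def2-SVP, gives a barrier in electronic energy above the separated molecules in the gas phase of 15.5 kcal/mol at B3LYP-D3(BJ)/def2-SVP, 14.9 kcal/mol at B3LYP-D3(BJ)/6-31G(d), 20.2 kcal/mol at M06-2X/6-311+G(d,p), 13.5 kcal/mol at PBE0-D3(BJ)/def2-SVP and 20.1 kcal/mol at B3LYP-D3(BJ)/def2-TZVP. The blind forecast of 27.5 kcal/mol for the barrier in electronic energy above the separated molecules at B3LYP-D3(BJ)/def2-TZVP//B3LYP-D3(BJ)/def2-SVP in the gas phase proved 7.4 kcal/mol too high.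

Now the medium. Going from the gas phase to the SMD (solvation model based on density) continuum model of toluene at B3LYP-D3(BJ)/def2-SVP, in electronic energy, raises the barrier, counted from the separated molecules, by 1.8 kcal/mol. Going from the gas phase to the SMD (solvation model based on density) continuum model of acetonitrile at B3LYP-D3(BJ)/def2-SVP, in electronic energy, raises the barrier, counted from the separated molecules, by 2.4 kcal/mol.

What does the climb cost each partner? I split it at the saddle point into distortion and interaction. The 26.1 kcal/mol of electronic energy to distort partner A, the 15.3 kcal/mol of electronic energy to distort partner B and the electronic interaction energy of -25.9 kcal/mol between them add up to the barrier of 15.5 kcal/mol in electronic energy above the separated molecules at B3LYP-D3(BJ)/def2-SVP in the gas phase.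

Which orbital pair sits closer? The gap from the HOMO of partner A to the LUMO of partner B at B3LYP-D3(BJ)/def2-SVP, 5.3 eV, is smaller than the gap from the HOMO of partner B to the LUMO of partner A at B3LYP-D3(BJ)/def2-SVP, 5.9 eV.

Charge comes next. The charges are IAO charges and the bond orders are of Wiberg's kind, in the IAO basis, at B3LYP-D3(BJ)/def2-SVP. Partner A has given up 0.24 e of charge at the transition state, and partner B has taken up 0.24 e of charge at the transition state. I look at the two atoms of the new carbon-oxygen bond. At O8 I set -0.38 e on O8 at the reactant end of the path beside -0.47 e on O8 at the transition state. At C4 I set -0.09 e on C4 at the reactant end of the path beside 0.04 e on C4 at the transition state.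

Geometry now. I take the carbon-carbon contact. In the calculation, the saddle point has a C5-C2 distance of 2.02 Å. The forecast of 2.12 Å for C5-C2 proved 0.10 Å too long, which counts as a hit.

I take the carbon-oxygen contact. The optimised saddle point has a C4-O8 distance of 2.08 Å. The forecast of 2.42 Å for C4-O8 proved 0.34 Å too long.

Then the ring closes, with a C5-C2 distance of 1.53 Å at the product end of the path and a C4-O8 distance of 1.42 Å.

How far have the bonds come at the saddle point? The two new bonds show C5-C2 with a bond order of 0.49 at the transition state and C4-O8 with a bond order of 0.32. The old diene framework shows C6-C9 with a bond order of 1.43, C5-C6 with a bond order of 1.40 and C9-C4 with a bond order of 1.44. The carbonyl shows C2-O8 with a bond order of 1.44. C5-C2 has covered 49% of the way to its product bond order, and C4-O8 has covered 33% of the way to its product bond order. On average the two forming bonds stand at 41% of their change in bond order. The blind forecast that the transition state would be central holds: the transition state is central.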